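At the reactant end of the path there are two separate molecules, and the bonds that will join them do not yet exist. The step as drawn is `Fc1cccc([N:9]=[N+:6]=[N-:7])c1.N#C[C:2](C#N)=[CH2:4]>>N#C[C:2]1(C#N)[N:7]=[N:6][N:9](c2cccc(F)c2)[CH2:4]1`. The step drawn here, read from left to right, is a 1,3-dipolar cycloaddition of an azide to an alkene.

In the azide, the nitrogen chain N9, N6, N7 is attached to a benzene ring through N9, and a fluorine atom stands meta to N9 on that ring. N6 bears the formal positive charge and N7 the formal negative charge. In the alkene, C2 carries both cyano groups and C4 is a methylene end. Comparing the two sides of the arrow, N9-C4 forms and N7-C2 forms, so two bonds join the molecules, while C4-C2 and N9-N6 each drop to a single bond. The nitrogen that carries the benzene ring thus ends up bonded to the methylene carbon, and the terminal nitrogen to the carbon with the two cyano groups. The product as drawn holds a five-membered ring with three nitrogen atoms in a row, and it has no formal charges. Its ring runs through C2, N7, N6, N9 and C4, with C4 bonded back to C2. The fluorine atom and both cyano groups are attached to the same atoms on each side of the arrow.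

With the structures in hand, the path can be followed from the reactant end. Here, unless the sentence names something else, read every energy as electronic energy at B3LYP-D3(BJ)/def2-SVP in the gas phase and every barrier as measured from the complex of the two partners. In addition, the bond orders are of Wiberg's kind, in the IAO basis.

The distances to watch are N9-C4 and N7-C2. In the calculation, the point at 23% of the stretch of the path in which the bonds change has an electronic energy at B3LYP-D3(BJ)/def2-SVP in the gas phase of 12.0 kcal/mol above the complex of the two partners, with 2.22 Å for N9-C4 (bond order 0.18), 2.64 Å for N7-C2 (0.07).

Where does the transition state lie? The transition state is reached at 46% of the stretch of the path in which the bonds change.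

How high does that saddle point stand? The calculation gives a barrier of 17.4 kcal/mol at B3LYP-D3(BJ)/def2-SVP in the gas phase, in electronic energy, above the complex of the two partners, beside a barrier of 20.7 kcal/mol at ωB97M-V/def2-TZVP//B3LYP-D3(BJ)/def2-SVP in the gas phase, in electronic energy, above the complex of the two partners.

How far have the forming bonds come there? At the transition state the two forming bonds stand, on average, at 37% of their change in bond order; under 40% counts as early and over 60% as late, so it is early; the per cent of the stretch measures something else, the place on the way. Along the path the bonds change in one stage.

On the descent, attention returns to N9-C4 and N7-C2. The point at 98% of the stretch of the path in which the bonds change has an electronic energy at B3LYP-D3(BJ)/def2-SVP in the gas phase of 5.2 kcal/mol below the complex of the two partners, with 1.49 Å for N9-C4 (bond order 0.94), 1.67 Å for N7-C2 (0.82). From the point at 98% of that stretch the energy has 4.9 kcal/mol yet to fall to the minimum at the product end of the path. The step carries a -10.1 kcal/mol reaction energy at B3LYP-D3(BJ)/def2-SVP in the gas phase, in electronic energy, between the minima at the two ends of the path.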